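Which bonds have to be made and which have to be broken? The step is drawn as `C[C:3](=[CH2:9])[CH2:1][S@:4](C)=[N:7]C(=O)c1ccccc1F>>C[C:3]([CH2:9][N:7](C(=O)c1ccccc1F)[S:4]C)=[CH2:1]`. As drawn, from left to right, this step is a [2,3] rearrangement of an allyl sulfilimine to an N-allyl sulfenamide. C9-N7 forms and C1-S4 breaks.

What stands at sulfur and nitrogen in the reactant? S4 carries three groups as drawn: a methyl group, the allyl chain through C1, and N7, to which it is joined by a drawn double bond. The drawing marks S4 as a stereocentre. Besides S4, N7 carries one substituent, an ortho-fluorobenzoyl group, bound through its carbonyl carbon.

What does the allyl chain look like in the reactant? It runs from the methylene carbon C1 to C3, which bears a methyl group, and ends in the methylene end C9, joined to C3 by the double bond.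

Which changes does the chain undergo? C3-C1 rises to a double bond, and C9-C3 drops to a single bond.

What stands at sulfur and nitrogen in the product? N7 is bound to three atoms: C9, S4 and the carbonyl carbon of the ortho-fluorobenzoyl group. S4 is bound to N7 and to its methyl group, and the sulfur-nitrogen bond is drawn single. The drawing of the product has no stereo mark at S4. C1 is now the methylene end of the chain, and the chain is attached to N7 through C9.

The barriers told here are electronic energies, all at B3LYP-D3(BJ)/def2-SVP; nothing was optimised in a solvent model: the gas-phase geometries are kept, and the energy in such a model is computed on them as they are; each barrier stands above the reactant at its lowest located minimum. For this step a barrier of 15.2 kcal/mol in a conductor-like polarizable continuum model of acetonitrile stands beside one of 14.7 kcal/mol in the SMD (solvation model based on density) continuum model of acetonitrile, a shift of -0.5 kcal/mol with the change of model. Looking at all 43 counted steps of this class, a median shift of -0.7 kcal/mol is found, and a span of -0.8 kcal/mol to -0.4 kcal/mol for eight of ten; this step, itself counted, lies within that span. Where a further step of this class comes in, the barrier in the conductor-like model of acetonitrile less 0.7 kcal/mol serves as the estimate of the one in the SMD model of acetonitrile, plus or minus 0.3 kcal/mol (so far does the span reach from its median); the margin is on the shift alone, not on how true either model is. This step's barrier by the rule is 15.2 kcal/mol less 0.7 kcal/mol, which is 14.5 kcal/mol, and the calculation in the SMD model of acetonitrile has 14.7 kcal/mol; the gap, 0.2 kcal/mol, lies inside the margin; the barrier in the conductor-like model of acetonitrile, left as it is, lies 0.5 kcal/mol from the value computed in the SMD model of acetonitrile. On the same geometries the more reliable ωB97M-V/def2-TZVP puts this step's gas-phase barrier 11.3 kcal/mol higher than B3LYP-D3(BJ)/def2-SVP does.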